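Which goes first here, the old carbon-nitrogen bond or the new one? I start from the drawing: `O=[N+]([O-])c1cccc(/[CH:9]=[CH:3]\[CH2:6][N:5]=[N+:8]=[N-:4])c1>>O=[N+]([O-])c1cccc([C@H:9]([N:4]=[N+:8]=[N-:5])[CH:3]=[CH2:6])c1`. As drawn, from left to right, this step is a [3,3]-sigmatropic shift of an allylic azide (Winstein rearrangement). On the left, C6 is a methylene carbon holding the azide through N5. C6 is joined to C3, and C3 is double-bonded to C9. C9 carries the aromatic ring, and that ring has a nitro group meta to the chain. On the right, N4, the other end of the azide, sits on C9. So N4-C9 forms and N5-C6 breaks. C3-C9 drops to a single bond, and C6-C3 rises to a double bond. N8 stays the central nitrogen, and the nitrogen-nitrogen bonds are drawn double on both sides.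

What does the saddle point look like? How far has each bond come? Where between reactant and product does it lie? I take the old bond in the reactant: the optimised structure has N5-C6 measuring 1.47 Å at the reactant end of the path. At the saddle point the calculation has lengths of 2.15 Å for N4-C9 and 2.16 Å for N5-C6 at the transition state. In the product I read N4-C9 measuring 1.49 Å at the product end of the path.

Bond orders are Wiberg bond orders in the IAO basis and charges are IAO charges, at B3LYP-D3(BJ)/def2-SVP. The saddle point carries a bond order of 0.33 for N4-C9 at the transition state and a bond order of 0.33 for N5-C6. The three-carbon chain shows a bond order of 1.51 for C6-C3 and a bond order of 1.41 for C3-C9. The azide shows a bond order of 1.89 for N4-N8 and a bond order of 1.93 for N8-N5.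

How far has each bond travelled? N4-C9 stands at 36% of its change in bond order, and N5-C6 stands at 66% of its change in bond order. Which one leads? At the transition state, N4-C9 is less advanced than N5-C6. Along the path N5-C6 changes before N4-C9.

What happens to the charge on the atoms that meet? The calculation places a charge of -0.19 e on N4 at the reactant end of the path and a charge of -0.32 e on N4 at the transition state. Next comes a charge of -0.14 e on C9 at the reactant end of the path, then a charge of -0.04 e on C9 at the transition state.

And the whole step? The two forming and breaking bonds have made 51% of their change in bond order on average, with a synchronicity of 0.70 at the transition state. The transition state is central, and the path runs in one stage.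

How high is the climb? Here the level is ωB97M-V/def2-TZVP//B3LYP-D3(BJ)/def2-SVP in the gas phase, energies are told in electronic energy and a barrier is measured from the reactant at its lowest located minimum, save where something else is named. The step faces a barrier that comes to 28.3 kcal/mol above the reactant at its lowest located minimum, in electronic energy at ωB97M-V/def2-TZVP//B3LYP-D3(BJ)/def2-SVP in the gas phase. What do other functionals give? Keeping the structures of the saddle point and of the minima on both sides as B3LYP-D3(BJ)/def2-SVP gave them, the barrier in electronic energy above the reactant at its lowest located minimum in the gas phase is 26.6 kcal/mol at B3LYP-D3(BJ)/def2-SVP, 26.2 kcal/mol at B3LYP/6-31G(d), 29.0 kcal/mol at M06-2X/6-311+G(d,p), 30.7 kcal/mol at ωB97X-D/def2-TZVP and 28.3 kcal/mol at ωB97M-V/def2-TZVP. And with a continuum around the molecule? At B3LYP-D3(BJ)/def2-SVP, in electronic energy, the SMD (solvation model based on density) continuum model of acetonitrile in place of the gas phase lowers the barrier, counted from the reactant at its lowest located minimum, by 1.5 kcal/mol. At B3LYP-D3(BJ)/def2-SVP, in electronic energy, the SMD (solvation model based on density) continuum model of toluene in place of the gas phase moves the barrier, counted from the reactant at its lowest located minimum, by 0.6 kcal/mol: the two values count as about the same.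

Where does it end? The step closes with a reaction energy that comes to 0.2 kcal/mol between the reactant and the product, each at its lowest located minimum, in electronic energy at ωB97M-V/def2-TZVP//B3LYP-D3(BJ)/def2-SVP in the gas phase.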